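`C/[N:8]=[C:7](\C(F)(F)F)[O:9][c:6]1ccc(Cl)cc1`

C6-N8 and C6-O9 are the two bonds to look at in `C/[N:8]=[C:7](\C(F)(F)F)[O:9][c:6]1ccc(Cl)cc1>>C[N:8]([C:7](C(F)(F)F)=[O:9])[c:6]1ccc(Cl)cc1`. As drawn, from left to right, this step is a Chapman rearrangement.

On the left stands an imidate. Its central carbon, C7, carries a trifluoromethyl group, a double bond to N8 and a single bond to O9. N8 bears a methyl group and has no bond to the ring. O9 links C7 to C6, which is a carbon of a benzene ring, and the ring carbon opposite C6 carries a chlorine atom. On the right stands an amide, built from the same atoms: one molecule goes in and one molecule comes out. The new bond on the product side is C6-N8, which joins the benzene ring directly to the nitrogen. C6-O9 breaks, and the ring carbon C6 passes from O9 to N8. C7-N8 drops to a single bond. O9-C7 rises to a double bond, which makes O9 a carbonyl oxygen with C7 as its one partner. N8 ends up with three single bonds, one each to the methyl carbon, to C7 and to C6. C7 in the product is a carbonyl carbon flanked by N8 and the trifluoromethyl group. The ring carbon C6 has oxygen as its partner outside the ring on the left and nitrogen on the right.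

All energies are electronic energies in the gas phase; each reaction energy is taken between the reactant and the product, each at its lowest located minimum; one set of geometries, optimised at B3LYP-D3(BJ)/def2-SVP, serves both levels. For this step the calculation gives a reaction energy of -21.5 kcal/mol at B3LYP-D3(BJ)/def2-SVP and of -20.9 kcal/mol at B3LYP-D3(BJ)/def2-TZVP, a shift of +0.6 kcal/mol. Over 151 counted steps of this class, shifts run from +0.2 kcal/mol to +1.6 kcal/mol in eight cases of ten, with a median of +1.0 kcal/mol; among those counted, this step lies inside that span. For a further step of this class, the class's rule gives that step's reaction energy at B3LYP-D3(BJ)/def2-TZVP as the one at B3LYP-D3(BJ)/def2-SVP plus 1.0 kcal/mol, give or take 0.8 kcal/mol (how far that span reaches from its median); that margin is on the change of level alone. Applied to this step, the rule turns -21.5 kcal/mol into -20.5 kcal/mol (plus 1.0 kcal/mol), where B3LYP-D3(BJ)/def2-TZVP gives -20.9 kcal/mol; the two values lie 0.4 kcal/mol apart, inside the margin.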